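Which bonds have to be made and broken in `C=C/[CH:8]=[N+:5](/C)[O-:1].C[N:6]=[CH2:7]>>C=C[C@H:8]1[N:5](C)[O:1][N:6](C)[CH2:7]1`?

As drawn, from left to right, this step is a 1,3-dipolar cycloaddition of a nitrone to an imine. This way round is one of two ways in which these two partners could add; calculation alone does not settle which way such partners take in an experiment.

Two bonds form, C8-C7 and O1-N6, and no drawn bond breaks outright. C8-N5 drops to a single bond, and C7-N6 drops to a single bond.

What are the two molecules? The first is a nitrone: N5 carries a formal positive charge, a methyl group and O1, which carries a formal negative charge, while C8 carries one hydrogen and a vinyl group. The second is an imine: C7 is a methylene end, and N6 carries a methyl group.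

What does the product look like? It is a neutral five-membered ring, running C8, N5, O1, N6, C7, with O1 between the two nitrogens. C8 is a stereocentre as drawn.

Every barrier is taken from the separated molecules; every structure stays as optimised in the gas phase; a solvent model changes the energy alone; barriers are told in electronic energy, at B3LYP-D3(BJ)/def2-SVP. From a conductor-like polarizable continuum model of acetonitrile to the SMD (solvation model based on density) continuum model of acetonitrile this step's barrier goes from 23.0 kcal/mol to 21.9 kcal/mol, a shift of -1.1 kcal/mol with the change of model. Across the 65 steps counted in this class, the same change of model shifts the barrier by -1.1 kcal/mol in the median, and by -1.7 kcal/mol to -0.6 kcal/mol in eight of ten; this step does not belong to those counted and lies within that span; most steps with a note of their own were left out of such counts, and so was this one. Should a further step of the class come up, the estimate of the barrier in the SMD model of acetonitrile is the value in the conductor-like model of acetonitrile less 1.1 kcal/mol; that estimate has a margin of 0.6 kcal/mol, the farthest that the span runs from its median; that margin is on the change of model alone; with 0.6 kcal/mol of margin on 1.1 kcal/mol, eight cases of ten share the sign of the shift, while its size runs from -1.7 kcal/mol to -0.6 kcal/mol. Put to this step, the rule gives 23.0 kcal/mol less 1.1 kcal/mol, or 21.9 kcal/mol: to the tenth the barrier computed in the SMD model of acetonitrile; had nothing been taken off, 1.1 kcal/mol would lie between the two.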